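Look at the drawing with me: `C=[C:5](/[C:6](O)=[CH:8]\O)[C:7](C)(C)[CH3:1]>>C[C:7](C)=[CH2:1].C=[C:5]=[C:6](O)[CH2:8]O`. What sits on the reacting atoms? C5 bears a methylene end through a double bond, and next to it stands C7, a quaternary carbon with three methyl groups, of which C1 is one. C6 and C8 are joined by a double bond, each of them bears a hydroxyl group, and C8 also bears one hydrogen.

This step is classed by the bonds that change in it: a carbon-hydrogen bond forms, a carbon-carbon bond breaks, a carbon-hydrogen bond breaks, two carbon-carbon single bonds become double bonds and a carbon-carbon double bond becomes a single bond; the other members are steps that start from one molecule, taken from two public data sets and computed anew, that share this pattern. The sorting looks at the changing bonds and at which of them share an atom, at nothing beyond in the molecule; the members hold up to 10 non-hydrogen atoms.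

What is the starting molecule, then? It is a diene with two hydroxyl groups and a tert-butyl group: one double bond runs from C5 to its methylene carbon, the other from C6 to C8, and the single bond C6-C5 links the two. Which bonds have to change? H1 starts on C1, one of the methyl carbons, and ends on C8, at the far end of the diene: the C1-H1 bond breaks and the C8-H1 bond forms. In the same step the C7-C5 bond breaks, C7-C1 rises to a double bond, C6-C5 rises to a double bond, and C6-C8 drops to a single bond. At the saddle point the reacting atoms form a ring of six atoms: H1, C1, C7, C5, C6 and C8.

One molecule gives two. The first product is `[CH2:1]=[C:7](C)C`, isobutene, in which C1 is the new methylene end on C7. The second is `C=[C:5]=[C:6](O)[CH2:8]O`, an allene, in which C5 stands between two double bonds and C8 bears two hydrogens beside its hydroxyl group.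

On geometries from B3LYP-D3(BJ)/def2-SVP throughout: electronic energies in the gas phase, with barriers from the minimum at the reactant end of the path.

Between M06-2X/def2-TZVP and ωB97M-V/def2-TZVP this step's barrier moves by +1.0 kcal/mol: from 73.8 kcal/mol to 74.8 kcal/mol. For that change the class's median is +1.3 kcal/mol over 50 steps computed alike; eight of ten lie between -0.1 kcal/mol and +2.0 kcal/mol; this step lies inside that span. Here the allowance outweighs the class's median move, +1.3 kcal/mol; for a next step of this class computed alike, add the class's median to its barrier at M06-2X/def2-TZVP and allow 1.4 kcal/mol either way for the barrier at ωB97M-V/def2-TZVP: in the class itself that held for eight of ten or more of the steps. With nothing added this step's barriers at M06-2X/def2-TZVP and at ωB97M-V/def2-TZVP lie 1.0 kcal/mol apart; the sum with the median, 75.1 kcal/mol, is 0.3 kcal/mol off, within the allowance. This step belongs to the 50 steps counted.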